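Notes on what sits on the reacting atoms, read off the drawing `COC(=O)[C:6]1=[C:7](c2ccco2)[C@@H:9]2O[C@H:4]1[CH:5]=[CH:8]2>>COC(=O)[c:6]1[c:7](-c2ccco2)[cH:9]o[cH:4]1.[CH:8]#[CH:5]`: C6 carries a methyl ester, C7 carries a furan ring joined through the carbon next to that ring's oxygen, and C4, C5, C8 and C9 each carry a single hydrogen.

The step drawn here, read from left to right, is a retro-Diels-Alder loss of an alkyne from a 7-oxanorbornadiene to a furan.

Now the atoms one at a time, so I can find my way back later. In the reactant, C4 and C9 are the two bridgehead carbons. Each holds the bridging oxygen, one hydrogen and two carbons of the skeleton: C4 is bonded to C5 and C6, and C9 is bonded to C8 and C7. Two links of two carbons run between the bridgeheads, C5-C8 and C6-C7, and both are drawn as double bonds. The ester and the furan ring share the C6-C7 double bond, while C5-C8 bears hydrogens alone. Note the neighbours: the ester-bearing C6 is attached to C4, and the furan-bearing C7 is attached to C9.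

Bond book-keeping. Two bonds break, C9-C8 and C4-C5, and each of them joins a bridgehead to one end of the C5-C8 link. Nothing forms between atoms that were apart in the reactant; every other change is a change of order. C9-C7 rises to a double bond. C6-C4 rises to a double bond. C7-C6 drops to a single bond. C5-C8 goes from a double bond to a triple bond. The bridging oxygen keeps its bonds to C4 and C9.

What comes off is `[CH:8]#[CH:5]`, acetylene, with one hydrogen on each of C5 and C8. What stays is `COC(=O)[c:6]1[cH:4]o[cH:9][c:7]1-c1ccco1`. It is a furan, a five-membered ring holding one oxygen. Its ring atoms are C4, C6, C7, C9 and that oxygen. C4 and C9 are now the ring carbons bound to oxygen, each still with its hydrogen. The ester stays on C6 and the furan substituent stays on C7, leaving two furan rings joined by a single bond.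

How far a bond has come means the share that it has made of its change in Wiberg bond order between the path's two ends; energies are electronic, at B3LYP-D3(BJ)/def2-SVP, in the gas phase, counted from the minimum at the reactant end of the path.

The barrier comes to 40.0 kcal/mol, the reaction energy to +15.9 kcal/mol.

The saddle point has C9-C8 at 2.19 Å (bond order 0.37) and C4-C5 at 2.15 Å (bond order 0.38).

There the two breaking bonds have come 61% of their way on the mean; in its class, 90 steps computed alike, the median is 60% and eight of ten lie between 59% and 62%: this step lies at the upper edge of that span, within a point of its end.

Cut in two at their median reaction energy, +11.2 kcal/mol, these steps stand so: the less uphill half has its saddle points at a median of 60%, the other half at 61%: within a point of each other: in this class the two halves do not part; this step is of the more uphill half.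

Taken class by class, 87 classes computed alike: the classes' saddle points lie at a median of 27% in the third with the most downhill median reaction energies (-107.9 kcal/mol to -31.5 kcal/mol), 39% in the middle third, 51% in the third at the uphill end (-9.5 kcal/mol to +39.7 kcal/mol); this step's class, at +11.2 kcal/mol, belongs to the last third; for related steps textbooks know this direction, the more downhill the earlier the saddle point, as the Hammond postulate.

Eight of ten or more of the steps of this step's class keep within 2 points of its median; allow for as much on a next step of the class.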